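Bonds to make and break in `c1coc([C:8](/[CH:4]=[CH:7]/CCC[CH:5]=[CH2:1])=[CH2:2])c1>>c1coc([C:8]2=[CH:4][C@@H:7]3CCC[C@@H:5]3[CH2:1][CH2:2]2)c1`: C7-C5 and C2-C1 form, and C8-C2, C7-C4 and C5-C1 each drop to a single bond.

As drawn, from left to right, this step is an intramolecular Diels-Alder reaction.

Left side: one open-chain molecule, with a furan ring bound to C8 through the ring carbon next to its oxygen. C8 carries a methylene end, C2, by a double bond and is singly bonded to C4. C7-C4 is a trans double bond, and the diene is C2, C8, C4, C7. Three methylene groups link C7 to C5, and C5 is doubly bonded to the terminal methylene C1.

Right side: a bicycle, a six-membered and a five-membered ring sharing C7-C5. The six-membered ring is C8, C4, C7, C5, C1, C2, and C4-C8 rises to a double bond. The five-membered ring is C7, C5 and the three methylene carbons of the former chain. In the product, C7 and C5 each carry one hydrogen and are stereocentres as drawn, C4 carries one hydrogen, C1 and C2 are methylene groups bonded to each other, and C8 holds the furan ring.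

The comparison is of electronic energies in the gas phase; each reaction energy is taken between the reactant and the product, each at its lowest located minimum; both levels are run on one set of geometries, from B3LYP-D3(BJ)/def2-SVP.

For this step the calculation gives a reaction energy of -39.3 kcal/mol at B3LYP-D3(BJ)/def2-SVP and of -33.0 kcal/mol at B3LYP-D3(BJ)/def2-TZVP: a shift of +6.3 kcal/mol.

For this class (360 counted steps), the median shift is +6.1 kcal/mol and eight of ten fall between +5.0 kcal/mol and +7.9 kcal/mol; this step, one of those counted, lies inside that span.

On a further step of the class, the estimate of the reaction energy at B3LYP-D3(BJ)/def2-TZVP is the value at B3LYP-D3(BJ)/def2-SVP plus 6.1 kcal/mol, usually to within 1.8 kcal/mol, that span's farthest reach from its median; such a margin covers the move from one level to the other and says nothing of the error left at the second.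

Applied to this step, the rule turns -39.3 kcal/mol into -33.2 kcal/mol (plus 6.1 kcal/mol), where B3LYP-D3(BJ)/def2-TZVP gives -33.0 kcal/mol, 0.2 kcal/mol away, inside the margin.

How often such an estimate holds was counted on some computed cases of the class; for further cases it may hold less often.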